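Methyl groups flank the moving bond in both drawings, which are `N(CC)(c1n2[c:1]([c:3](-[c:4]3[cH:10]cc(OC)c(C)[c:2]3[CH3:5])[c:9](n2)[CH3:7])[n:8]c(C)n1)CC`, molecule A, and `c12occc2c(Oc2c(C)[c:16]([c:11](-[c:17]3[c:12](ncc4ncc[n:15]34)[CH3:18])[cH:13]c2)C)ncc1`, molecule B. Each moving bond joins a benzene ring to a fused pair made of a five-membered ring and a six-membered ring, and the benzene side of the bond looks the same in the two drawings. The difference lies on the fused side: in molecule A the bond leaves the five-membered ring at C3, and in molecule B it leaves the six-membered ring at C17. The fused neighbour is a carbon, C1, in molecule A and a nitrogen, N15, in molecule B, and both of these atoms stand at the ring fusion. The step, each time, is a turn about the bond between two aromatic rings, through the plane. Start with molecule A, whose benzene ring also carries a second methyl group and a methoxy group. Of the four atoms beside the axis of molecule A, C2 bears a methyl group, C10 bears a hydrogen, C1 belongs to a fused ring and C9 bears a methyl group. Both energies and geometries stem from a neural network potential, OrbMol v2. Which atoms must pass which on the way over? In the flat form of molecule A C1 lines up with C10, and C9 with C2. How far do the rings turn? At the saddle point the angle between the two ring planes of molecule A comes to 6°; it is about 60° in the form it leaves and about 60° in the form it reaches. At the transition state the dihedral angle C1-C3-C4-C2 of molecule A comes to 172°. What does each edge look like at the top? On the edge where C1 of molecule A faces C10, the closest contact at the transition state is N8···H10 at 2.00 Å. At the saddle point, where C9 of molecule A meets C2, H7···H5 is down to 1.93 Å. The bond and the angle beside it can be followed too. C3-C4 of molecule A moves from 1.48 Å through 1.51 Å at the transition state to 1.48 Å. The angle C1-C3-C4 of molecule A is 127° in the form it leaves, 122° at the transition state and 127° in the form it reaches. Turn now to the other drawing, where the benzene ring carries a second methyl group and, through an oxygen atom, a fused pair of a furan ring and a pyridine ring. Around C17-C11 of molecule B, C16 bears a methyl group, C13 bears a hydrogen, C12 bears a methyl group and N15 belongs to a fused ring. At the saddle point C12 of molecule B faces C13 and N15 faces C16. At the saddle point the twist about C17-C11 of molecule B comes to 16°; it is about 80° in the form it leaves and about 75° in the form it reaches. At the saddle point, where C12 of molecule B meets C13, H18···H13 is down to 2.07 Å. The energies can now be set side by side. Counting starts at the starting form, with gas-phase electronic energy. The computation yields a 16.5 kcal/mol barrier for molecule A and a 35.6 kcal/mol barrier for molecule B. One starting conformer of each molecule was followed. End minus start of molecule A comes to 0.0 kcal/mol, and the two count as level. The potential approximates ωB97M-V in def2-TZVPD. End minus start of molecule B comes to 0.3 kcal/mol, and the two count as level. A single transition state was located in each molecule, and others may exist. Each path runs between forms drawn alike. These molecules differ in more than the groups next to the axis. Far from the bond, molecule A carries a diethylamino group on its six-membered fused ring, and molecule B carries its ether-linked pair of rings. From molecule A to molecule B the barrier goes up by 19.1 kcal/mol.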